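`C[C:7]1=[C:2](c2ccco2)[O:10][C:4](=[O:8])[C:6]1=[O:5]`

Look at the drawing with me. C7 carries a methyl group, C2 carries a furan ring, and a double bond joins these two carbons. C2 is also bonded to the ring oxygen O10, and O10 is bonded to the carbonyl carbon C4, which holds O8. C4 is bonded to another carbonyl carbon, C6, which holds O5 and is bonded to C7. What does that make? A five-membered ring with one oxygen in it.

Here is the step as drawn: `C[C:7]1=[C:2](c2ccco2)[O:10][C:4](=[O:8])[C:6]1=[O:5]>>C[C:7]([C:2](c1ccco1)=[O:10])=[C:6]=[O:5].[C-:4]#[O+:8]`.

As drawn, from left to right, this step is a loss of carbon monoxide from a furan-2,3-dione to an alpha-oxoketene.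

Which bonds have to change? O10-C4 breaks and C4-C6 breaks, and C4 leaves with O8 as carbon monoxide, with C4-O8 rising to a triple bond. In the remaining fragment, O10-C2 rises to a double bond, C7-C2 drops to a single bond and C6-C7 rises to a double bond.

The saddle point and the minima on both sides were optimised at B3LYP-D3(BJ)/def2-SVP, and every other level you meet in this case is a single point on those geometries. So how high is the barrier, and what number does each level give? And what is the reaction energy at each level?

Unless something else is named, an energy here is an electronic energy at B3LYP-D3(BJ)/def2-SVP in the gas phase, and a barrier is counted from the reactant at its lowest located minimum. Start where the geometry was found: the step has a barrier of 34.7 kcal/mol in electronic energy above the reactant at its lowest located minimum at B3LYP-D3(BJ)/def2-SVP in the gas phase. Now take the level that shares its basis set: there the step has a barrier of 41.9 kcal/mol in electronic energy above the reactant at its lowest located minimum at PBE0-D3(BJ)/def2-SVP//B3LYP-D3(BJ)/def2-SVP in the gas phase. Turn to a different basis set, and you meet a barrier of 32.9 kcal/mol in electronic energy above the reactant at its lowest located minimum at M06-2X/6-311+G(d,p)//B3LYP-D3(BJ)/def2-SVP in the gas phase. That basis set with another functional gives a barrier of 34.6 kcal/mol in electronic energy above the reactant at its lowest located minimum at ωB97X-D/6-311+G(d,p)//B3LYP-D3(BJ)/def2-SVP in the gas phase. That same functional with one further basis set gives a barrier of 35.7 kcal/mol in electronic energy above the reactant at its lowest located minimum at ωB97X-D/def2-TZVP//B3LYP-D3(BJ)/def2-SVP in the gas phase.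

Now the two sides of the step, in the same order of levels. You begin with a 23.9 kcal/mol reaction energy in electronic energy between the separate, relaxed molecules of the two sides at B3LYP-D3(BJ)/def2-SVP in the gas phase. The level with the shared basis set has a 32.0 kcal/mol reaction energy in electronic energy between the separate, relaxed molecules of the two sides at PBE0-D3(BJ)/def2-SVP//B3LYP-D3(BJ)/def2-SVP in the gas phase. Then comes a 15.0 kcal/mol reaction energy in electronic energy between the separate, relaxed molecules of the two sides at M06-2X/6-311+G(d,p)//B3LYP-D3(BJ)/def2-SVP in the gas phase. After it you read a 17.4 kcal/mol reaction energy in electronic energy between the separate, relaxed molecules of the two sides at ωB97X-D/6-311+G(d,p)//B3LYP-D3(BJ)/def2-SVP in the gas phase. The remaining level has an 18.2 kcal/mol reaction energy in electronic energy between the separate, relaxed molecules of the two sides at ωB97X-D/def2-TZVP//B3LYP-D3(BJ)/def2-SVP in the gas phase.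

How far does each barrier lie from the one at the geometry's own level? Take the levels in the same order again. To begin, set against B3LYP-D3(BJ)/def2-SVP, PBE0-D3(BJ)/def2-SVP//B3LYP-D3(BJ)/def2-SVP raises the barrier, counted from the reactant at its lowest located minimum, by 7.2 kcal/mol, both in electronic energy in the gas phase. Next, set against B3LYP-D3(BJ)/def2-SVP, M06-2X/6-311+G(d,p)//B3LYP-D3(BJ)/def2-SVP lowers the barrier, counted from the reactant at its lowest located minimum, by 1.8 kcal/mol, both in electronic energy in the gas phase. Then, set against B3LYP-D3(BJ)/def2-SVP, ωB97X-D/6-311+G(d,p)//B3LYP-D3(BJ)/def2-SVP moves the barrier, counted from the reactant at its lowest located minimum, by 0.1 kcal/mol, which counts as about the same, both in electronic energy in the gas phase. And finally, set against B3LYP-D3(BJ)/def2-SVP, ωB97X-D/def2-TZVP//B3LYP-D3(BJ)/def2-SVP raises the barrier, counted from the reactant at its lowest located minimum, by 1.1 kcal/mol, both in electronic energy in the gas phase.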